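`CCC[C:3]#[N+:1][S-:2].C[C:6]#[C:4]C(F)(F)F`

Two bonds have to be made, C3-C4 and S2-C6, and none has to be broken outright: `CCC[C:3]#[N+:1][S-:2].C[C:6]#[C:4]C(F)(F)F>>CCC[c:3]1[n:1][s:2][c:6](C)[c:4]1C(F)(F)F`. As drawn, from left to right, this step is a 1,3-dipolar cycloaddition of a nitrile sulfide to an alkyne.

What does each molecule bring? The nitrile sulfide `CCC[C:3]#[N+:1][S-:2]` carries a propyl group on C3. C3 is triple-bonded to N1, which bears the positive formal charge, and N1 is bonded to S2, which bears the negative one. The alkyne `C[C:6]#[C:4]C(F)(F)F` has its triple bond between C4 and C6, with a trifluoromethyl group on C4 and a methyl group on C6.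

Which end meets which? C3, the carbon with the propyl group, bonds to C4, the carbon with the trifluoromethyl group. S2 bonds to C6, the carbon with the methyl group.

What becomes of the two triple bonds? In the product `CCC[c:3]1[n:1][s:2][c:6](C)[c:4]1C(F)(F)F`, C3-N1 and C4-C6 are bonds of a five-membered ring that also holds S2, and the formal charges are gone.

Barriers are told in electronic energy, at B3LYP-D3(BJ)/def2-SVP; the geometries are those optimised in the gas phase, and a solvent model enters by single-point energies on them; every barrier is taken from the separated molecules. In the gas phase this step's barrier is 3.2 kcal/mol; in a conductor-like polarizable continuum model of toluene it is 5.5 kcal/mol: the change of medium shifts the barrier by +2.3 kcal/mol. Across the 413 steps counted in this class, the shift of the barrier has +1.3 kcal/mol as its median and +1.0 kcal/mol to +2.0 kcal/mol as the span of eight in ten; this step belongs to those counted and lies above that span. As for a further step of this class, the barrier in the conductor-like model of toluene is estimated as the one in the gas phase plus 1.3 kcal/mol, plus or minus 0.7 kcal/mol (so far does the span reach from its median); the margin is as wide as the shift scatters in the class and says nothing of a model's accuracy; with 0.7 kcal/mol of margin on 1.3 kcal/mol, eight cases of ten share the sign of the shift, while its size runs from +1.0 kcal/mol to +2.0 kcal/mol. Worked through for this step, 3.2 kcal/mol plus 1.3 kcal/mol equals 4.5 kcal/mol; computed in the conductor-like model of toluene, the barrier is 5.5 kcal/mol; the two lie 1.0 kcal/mol apart, outside the margin; without the 1.3 kcal/mol of the rule the gap is 2.3 kcal/mol.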